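`[BH3-:3][NH3+:1].Fc1cccc([CH:2]=[O:7])c1`

Groups first. The carbonyl carbon C2 carries one hydrogen and an aryl ring, and its other partner is O7, which bears nothing else. The ring has six carbons, and a fluorine stands on the ring carbon meta to the one bearing the carbonyl group. On the other molecule, B3 and N1 are joined to each other, and each carries three hydrogens and nothing else. As drawn: `[BH3-:3][NH3+:1].Fc1cccc([CH:2]=[O:7])c1>>[BH2:3][NH2:1].Fc1cccc([CH2:2][OH:7])c1`. As drawn, from left to right, this step is a transfer of two hydrogens from an amine borane to a carbonyl group.

Taking the left side apart, the donor of the two hydrogens is `[BH3-:3][NH3+:1]`. Boron carries the formal minus charge and nitrogen the formal plus. Of its six hydrogens, two move: H3 sits on B3 and H1 sits on N1. The other four stay put, two on B3 and two on N1. The molecule receiving them is `[O:7]=[CH:2]c1cccc(F)c1`, an aldehyde, with C2 attached directly to the ring.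

Now the bond count, as a check for later. Two bonds form: H1-O7 forms and H3-C2 forms. Two bonds break: H1-N1 breaks and B3-H3 breaks. So the hydrogens cross over: the one from nitrogen ends on oxygen, and the one from boron ends on carbon. In the same step C2-O7 drops to a single bond. B3-N1 is drawn single on both sides of the arrow, and I leave it at that. The carbon-fluorine bond and the ring bonds appear unchanged on both sides.

On the right, the two products are `[BH2:3][NH2:1]` and `[OH:7][CH2:2]c1cccc(F)c1`. The first has two hydrogens on B3 and two on N1, and the formal charges of the left side are gone. The second is a benzyl alcohol: C2 now carries two hydrogens, the former H3 among them, plus the same fluorinated ring, and O7 carries the former H1. The four bonds to watch along the path are the two that form and the two that break.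

Counted from the complex of the two partners, the energies are electronic, at B3LYP-D3(BJ)/def2-SVP in the gas phase; how far a bond has come is measured by the share made of its change in Wiberg bond order from end to end of the path. 13.4 kcal/mol up to the saddle point, -12.3 kcal/mol from end to end of the path. The saddle point has H1-O7 at 1.33 Å (bond order 0.32), H3-C2 at 1.41 Å (bond order 0.41), H1-N1 at 1.17 Å (bond order 0.58) and B3-H3 at 1.37 Å (bond order 0.51). 39%: so far, on the mean, the four forming and breaking bonds have come at the saddle point; over 97 steps of the class, computed alike, the median is 38%, and the middle eight tenths run from 35% to 41%: this step lies inside that span. Halved at the median of their reaction energies, -15.3 kcal/mol, these steps show a median of 38% at the saddle points of the more downhill half and of 39% in the other half: within a point of each other: in this class the two halves do not part; this step is of the less downhill half. Taken class by class, 87 classes computed alike: the classes' saddle points lie at a median of 27% in the third with the most downhill median reaction energies (-107.9 kcal/mol to -31.5 kcal/mol), 39% in the middle third, 51% in the third at the uphill end (-9.5 kcal/mol to +39.7 kcal/mol); this step's class, at -15.3 kcal/mol, belongs to the middle third; for related steps textbooks know this direction, the more downhill the earlier the saddle point, as the Hammond postulate. On a next step of this step's class allow for 3 points to either side of the class's median: eight of ten or more of its steps lie within that.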